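`CC(C)/[CH:4]=[S+:3]/[O-:5].COC[CH:1]=[CH2:8]`

The bonds to make are C4-C1 and O5-C8, in `CC(C)/[CH:4]=[S+:3]/[O-:5].COC[CH:1]=[CH2:8]>>COC[C@@H:1]1[C@H:4](C(C)C)[S:3][O:5][CH2:8]1`. C4-S3 drops to a single bond, and C1-C8 drops to a single bond as well. No bond is drawn as breaking. The sulfine brings C4, S3 and O5, with an isopropyl group on C4. The alkene brings C1 and C8, with a methoxymethyl group on C1. In the product these five atoms make up a five-membered ring, running C1, C4, S3, O5, C8 and back to C1.

The step drawn here, read from left to right, is a 1,3-dipolar cycloaddition of a sulfine (a thiocarbonyl oxide) to an alkene. This sulfine has two forms, and this step starts from the one with the larger group on carbon across from the oxygen; its barrier and reaction energy count from that form alone.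

The calculation locates an endo saddle point, where the reacting atoms form a ring of five atoms. That saddle point and the minima on both sides were optimised at B3LYP-D3(BJ)/def2-SVP in the gas phase. Every other level below is a single point on those same structures. Anyone planning a reaction from a computed barrier has to remember that it is a barrier at some level. So how high is this one at the level of the geometry? How far does the number differ at the other levels, and what becomes of the reaction energy?

Start at home. Unless something else is named, an energy here is an electronic energy at B3LYP-D3(BJ)/def2-SVP in the gas phase and a barrier is counted from the separated molecules. For this step the calculation gives a barrier that comes to 8.6 kcal/mol in electronic energy above the separated molecules at B3LYP-D3(BJ)/def2-SVP in the gas phase. The whole step comes out with a reaction energy of -44.9 kcal/mol in electronic energy between the separate, relaxed molecules of the two sides at B3LYP-D3(BJ)/def2-SVP in the gas phase.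

Now take the dispersion term away and stay on the same basis set, which leaves B3LYP/def2-SVP. On those geometries the calculation yields a barrier that comes to 18.8 kcal/mol in electronic energy above the separated molecules at B3LYP/def2-SVP//B3LYP-D3(BJ)/def2-SVP in the gas phase. Beside it stands a reaction energy of -35.9 kcal/mol in electronic energy between the separate, relaxed molecules of the two sides at B3LYP/def2-SVP//B3LYP-D3(BJ)/def2-SVP in the gas phase. The dispersion term has a line of its own: at B3LYP-D3(BJ)/def2-SVP, in electronic energy, the D3(BJ) dispersion term lowers the barrier, counted from the separated molecules, by 10.2 kcal/mol.

Next, keep the same functional with dispersion and swap the basis set. The step then has a barrier that comes to 9.1 kcal/mol in electronic energy above the separated molecules at B3LYP-D3(BJ)/6-31G(d)//B3LYP-D3(BJ)/def2-SVP in the gas phase. For the two ends of the step there is a reaction energy of -44.1 kcal/mol in electronic energy between the separate, relaxed molecules of the two sides at B3LYP-D3(BJ)/6-31G(d)//B3LYP-D3(BJ)/def2-SVP in the gas phase. Going from B3LYP-D3(BJ)/def2-SVP to B3LYP-D3(BJ)/6-31G(d)//B3LYP-D3(BJ)/def2-SVP, in electronic energy in the gas phase, moves the barrier, counted from the separated molecules, by 0.5 kcal/mol: the two values count as about the same.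

Back on the original basis set, another functional can be tried. On the same geometries the step comes out with a barrier that comes to 8.6 kcal/mol in electronic energy above the separated molecules at PBE0-D3(BJ)/def2-SVP//B3LYP-D3(BJ)/def2-SVP in the gas phase. With it comes a reaction energy of -52.0 kcal/mol in electronic energy between the separate, relaxed molecules of the two sides at PBE0-D3(BJ)/def2-SVP//B3LYP-D3(BJ)/def2-SVP in the gas phase. Going from B3LYP-D3(BJ)/def2-SVP to PBE0-D3(BJ)/def2-SVP//B3LYP-D3(BJ)/def2-SVP, in electronic energy in the gas phase, moves the barrier, counted from the separated molecules, by 0.0 kcal/mol: the two values count as about the same.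

That leaves one more functional, on two basis sets, starting with the one already met. On those same geometries the calculation arrives at a barrier that comes to 12.2 kcal/mol in electronic energy above the separated molecules at M06-2X/6-31G(d)//B3LYP-D3(BJ)/def2-SVP in the gas phase. The two ends of the step stand apart by a reaction energy of -53.6 kcal/mol in electronic energy between the separate, relaxed molecules of the two sides at M06-2X/6-31G(d)//B3LYP-D3(BJ)/def2-SVP in the gas phase. Going from B3LYP-D3(BJ)/def2-SVP to M06-2X/6-31G(d)//B3LYP-D3(BJ)/def2-SVP, in electronic energy in the gas phase, raises the barrier, counted from the separated molecules, by 3.6 kcal/mol.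

The final single point carries this functional over to the triple-zeta basis with diffuse functions. Here the step shows a barrier that comes to 14.4 kcal/mol in electronic energy above the separated molecules at M06-2X/6-311+G(d,p)//B3LYP-D3(BJ)/def2-SVP in the gas phase. Its companion is a reaction energy of -47.9 kcal/mol in electronic energy between the separate, relaxed molecules of the two sides at M06-2X/6-311+G(d,p)//B3LYP-D3(BJ)/def2-SVP in the gas phase. Going from B3LYP-D3(BJ)/def2-SVP to M06-2X/6-311+G(d,p)//B3LYP-D3(BJ)/def2-SVP, in electronic energy in the gas phase, raises the barrier, counted from the separated molecules, by 5.8 kcal/mol. Outside that comparison, for steps of this kind the more reliable ωB97M-V/def2-TZVP puts the reaction energy about 12 kcal/mol higher than M06-2X/6-311+G(d,p) does, which would make it about -36 kcal/mol for this step. ωB97M-V/def2-TZVP also gives this step a barrier of 20.6 kcal/mol.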